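`C[C:3](=[CH2:2])[C:9](CC#N)=[N+:4]=[N-:8]`

Question: how high is the barrier of this ring closure, and what does each level of theory give for it on the same structures?

C9 is the diazo carbon: it bears N4, with N8 at the end of the chain, and a cyanomethyl group. Its neighbour C3 bears a methyl group and a double bond to the methylene end C2. Drawn in full, the step is `C[C:3](=[CH2:2])[C:9](CC#N)=[N+:4]=[N-:8]>>C[C:3]1=[C:9](CC#N)[N:4]=[N:8][CH2:2]1`. As drawn, from left to right, this step is a 1,5-electrocyclisation of a vinyldiazo compound to a 3H-pyrazole. C2-N8 forms. C3-C9 rises to a double bond, and C2-C3 and C9-N4 drop to single bonds. The product holds a five-membered ring with two adjacent nitrogens, and the methyl and cyanomethyl groups stay on their carbons.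

The saddle point and the minima on both sides were optimised at B3LYP-D3(BJ)/def2-SVP; every other level here is a single point on those geometries. How high is the saddle point, and what reaction energy goes with it? What does each further level give, and what is its shift against the geometry's own level?

The setting, unless another is named: electronic energy, B3LYP-D3(BJ)/def2-SVP, the gas phase, with a barrier measured from the reactant at its lowest located minimum. For this step the calculation finds a barrier of 24.7 kcal/mol in electronic energy above the reactant at its lowest located minimum at B3LYP-D3(BJ)/def2-SVP in the gas phase. Beside it stands a -10.2 kcal/mol reaction energy in electronic energy between the reactant and the product, each at its lowest located minimum at B3LYP-D3(BJ)/def2-SVP in the gas phase.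

Next comes the same basis set with the dispersion term left out. On those geometries the step comes out with a barrier of 25.1 kcal/mol in electronic energy above the reactant at its lowest located minimum at B3LYP/def2-SVP//B3LYP-D3(BJ)/def2-SVP in the gas phase. With that barrier comes a -10.5 kcal/mol reaction energy in electronic energy between the reactant and the product, each at its lowest located minimum at B3LYP/def2-SVP//B3LYP-D3(BJ)/def2-SVP in the gas phase. At B3LYP-D3(BJ)/def2-SVP, in electronic energy, the D3(BJ) dispersion term moves the barrier, counted from the reactant at its lowest located minimum, by 0.4 kcal/mol: the two values count as about the same.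

Still with the dispersion term left out, the basis set now changes. On the same geometries the calculation yields a barrier of 23.6 kcal/mol in electronic energy above the reactant at its lowest located minimum at B3LYP/6-31G(d)//B3LYP-D3(BJ)/def2-SVP in the gas phase. Paired with it is a -13.6 kcal/mol reaction energy in electronic energy between the reactant and the product, each at its lowest located minimum at B3LYP/6-31G(d)//B3LYP-D3(BJ)/def2-SVP in the gas phase. Set against B3LYP-D3(BJ)/def2-SVP, B3LYP/6-31G(d)//B3LYP-D3(BJ)/def2-SVP lowers the barrier, counted from the reactant at its lowest located minimum, by 1.1 kcal/mol; both barriers are in electronic energy in the gas phase.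

Now the dispersion term returns, on a basis set other than the geometry's own. Here the computed step has a barrier of 24.9 kcal/mol in electronic energy above the reactant at its lowest located minimum at B3LYP-D3(BJ)/def2-TZVP//B3LYP-D3(BJ)/def2-SVP in the gas phase. Alongside stands a -9.7 kcal/mol reaction energy in electronic energy between the reactant and the product, each at its lowest located minimum at B3LYP-D3(BJ)/def2-TZVP//B3LYP-D3(BJ)/def2-SVP in the gas phase. Set against B3LYP-D3(BJ)/def2-SVP, B3LYP-D3(BJ)/def2-TZVP//B3LYP-D3(BJ)/def2-SVP moves the barrier, counted from the reactant at its lowest located minimum, by 0.2 kcal/mol: the two values count as about the same; both barriers are in electronic energy in the gas phase.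

The remaining two levels use another functional, each with its own basis set. The first of them delivers a barrier of 25.6 kcal/mol in electronic energy above the reactant at its lowest located minimum at ωB97X-D/6-311+G(d,p)//B3LYP-D3(BJ)/def2-SVP in the gas phase. Its counterpart for the whole step is a -16.5 kcal/mol reaction energy in electronic energy between the reactant and the product, each at its lowest located minimum at ωB97X-D/6-311+G(d,p)//B3LYP-D3(BJ)/def2-SVP in the gas phase. Set against B3LYP-D3(BJ)/def2-SVP, ωB97X-D/6-311+G(d,p)//B3LYP-D3(BJ)/def2-SVP moves the barrier, counted from the reactant at its lowest located minimum, by 0.9 kcal/mol: the two values count as about the same; both barriers are in electronic energy in the gas phase. The second delivers a barrier of 26.5 kcal/mol in electronic energy above the reactant at its lowest located minimum at ωB97X-D/def2-TZVP//B3LYP-D3(BJ)/def2-SVP in the gas phase. For the whole step it has a -15.3 kcal/mol reaction energy in electronic energy between the reactant and the product, each at its lowest located minimum at ωB97X-D/def2-TZVP//B3LYP-D3(BJ)/def2-SVP in the gas phase. Set against B3LYP-D3(BJ)/def2-SVP, ωB97X-D/def2-TZVP//B3LYP-D3(BJ)/def2-SVP raises the barrier, counted from the reactant at its lowest located minimum, by 1.8 kcal/mol; both barriers are in electronic energy in the gas phase.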